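You begin with the bonds to be made and broken, and you read them off the drawing: `CC(C)(C)S(=O)(=O)[N:3]=[S@@:6](C)[CH2:9][CH3:7]>>[CH2:7]=[CH2:9].CC(C)(C)S(=O)(=O)[NH:3][S:6]C`. The step drawn here, read from left to right, is a syn elimination of a sulfilimine over five centres, the nitrogen taking the beta hydrogen, giving an alkene and a sulfenamide. Which bonds are they? H7-N3 forms, H7-C7 breaks and C9-S6 breaks. Where does H7 come from? It sits on C7, the methyl carbon of the ethyl group on S6, and it passes to N3. What stands at the reacting atoms in the reactant? S6 is a stereocentre as drawn: it bears a methyl group, the ethyl group through C9, and N3 through a bond drawn double. Beside S6, N3 bears a sulfonyl group, whose sulfur holds two oxygens and a tert-butyl group. What do the products look like? One is ethene, where C7-C9 rises to a double bond and each carbon bears two hydrogens. In the other, S6 has two neighbours, a methyl group and N3, and the bond to N3 is drawn single. N3 there bears S6, the former H7 and the sulfonyl group. The zero of every barrier is the reactant at its lowest located minimum; the barriers told here are electronic energies, all at B3LYP-D3(BJ)/def2-SVP; nothing was optimised in a solvent model: the gas-phase geometries are kept, and the energy in such a model is computed on them as they are. From the gas phase to a conductor-like polarizable continuum model of acetonitrile this step's barrier goes from 25.2 kcal/mol to 26.7 kcal/mol, and the shift is +1.5 kcal/mol. Taking the 75 counted steps of the class together, the median of the shifts is +3.2 kcal/mol, and +1.2 kcal/mol to +4.6 kcal/mol is the span of eight in ten; this step is one of the counted; it lies within that span. If a further step of this class is in question, the estimate of the barrier in the conductor-like model of acetonitrile is the value in the gas phase plus 3.2 kcal/mol, plus or minus 2.0 kcal/mol (so far does the span reach from its median); what the margin covers is the shift's spread among the counted steps, not a model's error; the margin of this class is larger than half of its median shift (2.0 kcal/mol against 3.2 kcal/mol): in eight of ten counted steps the barrier shifts the same way, by +1.2 kcal/mol at one end and +4.6 kcal/mol at the other. On the present step 25.2 kcal/mol plus 3.2 kcal/mol comes out at 28.4 kcal/mol; the barrier computed in the conductor-like model of acetonitrile is 26.7 kcal/mol; the gap, 1.7 kcal/mol, lies inside the margin; the barrier in the gas phase, left as it is, lies 1.5 kcal/mol from the value computed in the conductor-like model of acetonitrile: nearer than the rule's estimate. On the same geometries the more reliable ωB97M-V/def2-TZVP gives this step a gas-phase barrier of 34.3 kcal/mol.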